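Let us put the step on the board and look at what sits around the reacting atoms: `C[C:8](=[O:3])/[CH:5]=[CH:7]\[O:6][C:1](=O)c1ncco1>>C/[C:8]([O:3][C:1](=O)c1ncco1)=[CH:5]/[CH:7]=[O:6]`. C1 is an acyl carbon. It bears a carbonyl oxygen and an oxazole ring, and in the reactant it is bonded to O6. O6 sits on C7, a carbon with one hydrogen, and C7 is joined by a double bond to C5. C5 is bonded to C8, which carries a methyl group and the ketone oxygen O3. As drawn, from left to right, this step is a 1,5-shift of an acyl group between the two oxygens of an enol ester of a 1,3-dicarbonyl compound. Reading the two sides against each other, we see that O3-C1 forms and O6-C1 breaks. In the same step C8-C5 rises to a double bond and C7-O6 rises to a double bond. O3-C8 drops to a single bond and C5-C7 drops to a single bond.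

What would we say with no computer at hand? The forecaster reasoned that the electron-poor oxazole ring should make C1 a good electrophile and should help with the negative charge building on the two oxygens. That should lower the barrier relative to a plain alkyl ester. The forecaster argued that the nucleophile would still be a ketone carbonyl oxygen. It reasoned that the cyclic transition state would have to hold the conjugated chain near planarity during the pyramidalization of C1. For the two ends of the step, the forecaster judged that the ketone carbonyl and less substituted double bond of the reactant would nearly balance the aldehyde carbonyl and more substituted, methyl-bearing double bond of the product. It concluded that the product would lie below the reactant.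

Now the height of the climb. Energies are given in electronic energy at ωB97M-V/def2-TZVP//B3LYP-D3(BJ)/def2-SVP in the gas phase, unless something else is named, and a barrier is counted from the reactant at its lowest located minimum. The calculation finds a barrier in electronic energy above the reactant at its lowest located minimum at ωB97M-V/def2-TZVP//B3LYP-D3(BJ)/def2-SVP in the gas phase that comes to 19.3 kcal/mol. The blind forecast of 30.0 kcal/mol for the barrier in electronic energy above the reactant at its lowest located minimum at ωB97M-V/def2-TZVP//B3LYP-D3(BJ)/def2-SVP in the gas phase lies 10.7 kcal/mol over the calculated value.

From this bare number we walk through the other kinds of energy. With zero-point energy included we have a barrier in electronic energy with zero-point energy above the reactant at its lowest located minimum at ωB97M-V/def2-TZVP//B3LYP-D3(BJ)/def2-SVP in the gas phase that comes to 18.5 kcal/mol. Enthalpy gives a barrier in enthalpy above the reactant at its lowest located minimum at ωB97M-V/def2-TZVP//B3LYP-D3(BJ)/def2-SVP in the gas phase that comes to 18.0 kcal/mol. Free energy comes next, as a barrier in free energy (harmonic, 1 atm) above the reactant at its lowest located minimum at ωB97M-V/def2-TZVP//B3LYP-D3(BJ)/def2-SVP in the gas phase that comes to 19.8 kcal/mol.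

In the treatment of low modes after Grimme, each vibration's entropy lies between that of a harmonic oscillator and that of a free rotor, the softer vibrations sitting closer to the rotor, and zero-point energy and enthalpy stay harmonic. That treatment brings us to a barrier in free energy (low modes after Grimme, 1 atm) above the reactant at its lowest located minimum at ωB97M-V/def2-TZVP//B3LYP-D3(BJ)/def2-SVP in the gas phase that comes to 19.3 kcal/mol. Turning to the standard state, we have a barrier in free energy (harmonic, 1 M) above the reactant at its lowest located minimum at ωB97M-V/def2-TZVP//B3LYP-D3(BJ)/def2-SVP in the gas phase that comes to 19.8 kcal/mol. Its partner for the low modes after Grimme is a barrier in free energy (low modes after Grimme, 1 M) above the reactant at its lowest located minimum at ωB97M-V/def2-TZVP//B3LYP-D3(BJ)/def2-SVP in the gas phase that comes to 19.3 kcal/mol.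

Where does the step lead? The path closes on a reaction energy of 0.3 kcal/mol in electronic energy between the minima at the two ends of the path at ωB97M-V/def2-TZVP//B3LYP-D3(BJ)/def2-SVP in the gas phase. We also have a reaction energy of -0.3 kcal/mol in electronic energy between the minima at the two ends of the path at B3LYP-D3(BJ)/def2-SVP in the gas phase. Last comes a reaction energy of 3.5 kcal/mol in electronic energy between the separate, relaxed molecules of the two sides at ωB97M-V/def2-TZVP//B3LYP-D3(BJ)/def2-SVP in the gas phase. The blind forecast of -2.0 kcal/mol for the reaction energy in electronic energy between the separate, relaxed molecules of the two sides at ωB97M-V/def2-TZVP//B3LYP-D3(BJ)/def2-SVP in the gas phase lies 5.5 kcal/mol under the calculated value.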